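The question is how high the barrier for loss of dinitrogen from `C[C@:2]12[N:7]=[N:5][C@H:3]([N:4]=[N:1]1)[C@H](C(F)(F)F)[C@H]2C=O` stands at each of five levels of theory on the same geometries, and what shift separates each level from the one at which those geometries were optimised.

Two bonds have to be broken, C2-N7 and N5-C3, and none is made between atoms that were apart; the other changes are changes of order. In the drawn molecule C2 and C3 are linked by three bridges: N1 and N4, N5 and N7, and the two ring carbons that carry the formyl group and the trifluoromethyl group. C2-N1 rises to a double bond, C3-N4 rises to a double bond, N4-N1 drops to a single bond and N7-N5 rises to a triple bond. The bridge of N5 and N7 leaves as `N#N`, and the remaining atoms make up the six-membered ring of `CC1=NN=C[C@H](C(F)(F)F)[C@H]1C=O`.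

The saddle point and the minima on both sides were optimised at B3LYP-D3(BJ)/def2-SVP, and every other level is a single point on those geometries. What barrier does each level give for this step? What reaction energy? And how large is each shift against the geometry's own level?

What follows is electronic energy at B3LYP-D3(BJ)/def2-SVP in the gas phase wherever nothing else is named, with each barrier counted from the reactant at its lowest located minimum. The geometry's own level gives an 8.8 kcal/mol barrier in electronic energy above the reactant at its lowest located minimum at B3LYP-D3(BJ)/def2-SVP in the gas phase. The first single point yields an 8.6 kcal/mol barrier in electronic energy above the reactant at its lowest located minimum at B3LYP/6-31G(d)//B3LYP-D3(BJ)/def2-SVP in the gas phase. The second comes to a 10.2 kcal/mol barrier in electronic energy above the reactant at its lowest located minimum at M06-2X/def2-TZVP//B3LYP-D3(BJ)/def2-SVP in the gas phase. The third yields an 11.6 kcal/mol barrier in electronic energy above the reactant at its lowest located minimum at ωB97M-V/def2-TZVP//B3LYP-D3(BJ)/def2-SVP in the gas phase. The fourth comes to an 11.9 kcal/mol barrier in electronic energy above the reactant at its lowest located minimum at ωB97X-D/6-311+G(d,p)//B3LYP-D3(BJ)/def2-SVP in the gas phase.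

Now the two ends of the step, taken in the same order. For `C[C@]12N=N[C@H](N=N1)[C@H](C(F)(F)F)[C@H]2C=O` going to its two products, the geometry's own level gives a -34.1 kcal/mol reaction energy in electronic energy between the separate, relaxed molecules of the two sides at B3LYP-D3(BJ)/def2-SVP in the gas phase. The first single point yields a -37.4 kcal/mol reaction energy in electronic energy between the separate, relaxed molecules of the two sides at B3LYP/6-31G(d)//B3LYP-D3(BJ)/def2-SVP in the gas phase. The second comes to a -39.2 kcal/mol reaction energy in electronic energy between the separate, relaxed molecules of the two sides at M06-2X/def2-TZVP//B3LYP-D3(BJ)/def2-SVP in the gas phase. The third yields a -37.0 kcal/mol reaction energy in electronic energy between the separate, relaxed molecules of the two sides at ωB97M-V/def2-TZVP//B3LYP-D3(BJ)/def2-SVP in the gas phase. The fourth comes to a -36.3 kcal/mol reaction energy in electronic energy between the separate, relaxed molecules of the two sides at ωB97X-D/6-311+G(d,p)//B3LYP-D3(BJ)/def2-SVP in the gas phase.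

That leaves the shifts of the barrier, level by level, in the same order once more. Going from B3LYP-D3(BJ)/def2-SVP to B3LYP/6-31G(d)//B3LYP-D3(BJ)/def2-SVP, in electronic energy in the gas phase, moves the barrier, counted from the reactant at its lowest located minimum, by 0.2 kcal/mol, which counts as about the same. Then, going from B3LYP-D3(BJ)/def2-SVP to M06-2X/def2-TZVP//B3LYP-D3(BJ)/def2-SVP, in electronic energy in the gas phase, raises the barrier, counted from the reactant at its lowest located minimum, by 1.3 kcal/mol. For the third single point, going from B3LYP-D3(BJ)/def2-SVP to ωB97M-V/def2-TZVP//B3LYP-D3(BJ)/def2-SVP, in electronic energy in the gas phase, raises the barrier, counted from the reactant at its lowest located minimum, by 2.7 kcal/mol. For the fourth, going from B3LYP-D3(BJ)/def2-SVP to ωB97X-D/6-311+G(d,p)//B3LYP-D3(BJ)/def2-SVP, in electronic energy in the gas phase, raises the barrier, counted from the reactant at its lowest located minimum, by 3.1 kcal/mol.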